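Two carbon-carbon bonds have to be made, and the structures alone leave open which two. The diene `C[C:4]([CH:9]=[CH2:6])=[CH2:7]` has C6 and C7 at its ends. The alkene `COC(=O)[C:1](Br)=[CH2:3]` has C1, carrying the bromine and the ester group, and C3, a methylene end. Whichever way they pair, C6-C9 drops to a single bond, C4-C7 drops to a single bond, C1-C3 drops to a single bond, and C9-C4 rises to a double bond.

The fork lies in the pairing. In one pairing C6-C3 forms and C7-C1 forms; the six-membered ring of the product then has C7 alone between C1 and C4, the carbon with the methyl group, and paths of this kind carry the name meta. In the other pairing C6-C1 forms and C7-C3 forms; two ring carbons then stand between C1 and C4 on either side, and these paths carry the name para. Each pairing comes in two shapes, exo and endo, and that makes four paths. The exo meta path runs `C[C:4]([CH:9]=[CH2:6])=[CH2:7].COC(=O)[C:1](Br)=[CH2:3]>>COC(=O)[C@:1]1(Br)[CH2:7][C:4](C)=[CH:9][CH2:6][CH2:3]1`, the endo para path `C[C:4]([CH:9]=[CH2:6])=[CH2:7].COC(=O)[C:1](Br)=[CH2:3]>>COC(=O)[C@@:1]1(Br)[CH2:6][CH:9]=[C:4](C)[CH2:7][CH2:3]1`. On all four, the reacting atoms form a ring of six atoms at the transition state, with the ester carbonyl group s-cis to the reacting C1-C3 double bond.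

Three things have to be known for each path before anything can be said of the fork. How long are the two forming bonds at the transition state? How far has each come? How high is the barrier? Progress needs a yardstick: the bond orders are of Wiberg's kind, in the IAO basis, at B3LYP-D3(BJ)/def2-SVP. A height needs its convention too: barriers are counted from the separated molecules; unless something else is named they are given in electronic energy, in the gas phase, at ωB97M-V/def2-TZVP//B3LYP-D3(BJ)/def2-SVP.

Begin with the exo meta path. The optimised structure has C6-C3 at 2.05 Å and C7-C1 at 2.51 Å at the transition state of the exo meta path. How much of each bond is there by then? C6-C3 has covered 47% of the way to its product bond order, and C7-C1 has covered 24% of the way to its product bond order. What height goes with that geometry? This path has a barrier of 17.8 kcal/mol in electronic energy above the separated molecules at ωB97M-V/def2-TZVP//B3LYP-D3(BJ)/def2-SVP in the gas phase on the exo meta path.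

The endo para path belongs to the other pairing, and the same questions apply. Its saddle point shows C6-C1 at 2.62 Å and C7-C3 at 2.01 Å at the transition state of the endo para path. In the calculation, C6-C1 has covered 19% of the way to its product bond order, and C7-C3 has covered 49% of the way to its product bond order. For its height, this path comes to a barrier of 15.9 kcal/mol in electronic energy above the separated molecules at ωB97M-V/def2-TZVP//B3LYP-D3(BJ)/def2-SVP in the gas phase on the endo para path.

The exo para path shares that pairing. Here the computed structure has C6-C1 at 2.58 Å and C7-C3 at 2.04 Å at the transition state of the exo para path. C6-C1 has covered 21% of the way to its product bond order, and C7-C3 has covered 47% of the way to its product bond order. The path shows a barrier of 17.4 kcal/mol in electronic energy above the separated molecules at ωB97M-V/def2-TZVP//B3LYP-D3(BJ)/def2-SVP in the gas phase on the exo para path.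

That leaves the endo meta path, back in the pairing we started with. Its saddle point has C6-C3 at 2.04 Å and C7-C1 at 2.54 Å at the transition state of the endo meta path. C6-C3 has covered 47% of the way to its product bond order, and C7-C1 has covered 22% of the way to its product bond order. This path has a barrier of 16.4 kcal/mol in electronic energy above the separated molecules at ωB97M-V/def2-TZVP//B3LYP-D3(BJ)/def2-SVP in the gas phase on the endo meta path.

Four heights are now in hand. Can one path be singled out? The four barriers show a range of 1.9 kcal/mol between the lowest and the highest value of the barrier in electronic energy above the separated molecules at ωB97M-V/def2-TZVP//B3LYP-D3(BJ)/def2-SVP in the gas phase in the series. The two endo paths need a direct look: the barrier in electronic energy above the separated molecules at ωB97M-V/def2-TZVP//B3LYP-D3(BJ)/def2-SVP in the gas phase of the endo para path and that of the endo meta path lie 0.5 kcal/mol apart, which counts as about the same. For that pair, the endo para path and the endo meta path lie too close to name a winner. And the two exo paths? The barrier in electronic energy above the separated molecules at ωB97M-V/def2-TZVP//B3LYP-D3(BJ)/def2-SVP in the gas phase on the exo meta path, 17.8 kcal/mol, and that on the exo para path, 17.4 kcal/mol, are about the same. What separates the two para paths? From the exo para path to the endo para path the barrier in electronic energy above the separated molecules at ωB97M-V/def2-TZVP//B3LYP-D3(BJ)/def2-SVP in the gas phase goes down by 1.5 kcal/mol, from 17.4 kcal/mol to 15.9 kcal/mol.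

What sets the transition states apart? Which forming bond has moved further on each path? At the transition state of the exo meta path, C6-C3 is further along than C7-C1, and at the transition state of the endo para path, C7-C3 is further along than C6-C1. For the remaining two, at the transition state of the exo para path, C7-C3 is further along than C6-C1, and at the transition state of the endo meta path, C6-C3 is further along than C7-C1. Where on the way from the separated molecules to the ring do these saddle points stand? The transition state is early in all four paths. One question remains, that of the product side. In rising order of the reaction energy in electronic energy between the separate, relaxed molecules of the two sides at ωB97M-V/def2-TZVP//B3LYP-D3(BJ)/def2-SVP in the gas phase: the endo meta path, -51.1 kcal/mol, and the exo meta path, -51.1 kcal/mol, and the endo para path, -51.0 kcal/mol, and the exo para path, -51.0 kcal/mol, about the same.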